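The drawing tells a chemist what sits around the reacting atoms: `CC[N+:2](=[CH2:9])[C-:1](C#N)[C:5](C(OC)OC)=[O:8]>>CC[N:2]1[CH2:9][O:8][C:5](C(OC)OC)=[C:1]1C#N`. The step drawn here, read from left to right, is a ring closure of an acyl azomethine ylide to a 4-oxazoline. In the open-chain reactant, N2 carries a formal positive charge, an ethyl group and a double bond to the methylene carbon C9. Its other neighbour, C1, carries the formal negative charge and a cyano group. C1 is also joined to the carbonyl carbon C5, whose oxygen is O8 and whose remaining substituent is a dimethoxymethyl group. These atoms make up a chain with C9 at one end and O8 at the other. The one new bond, C9-O8, joins those two ends and closes a five-membered ring of N2, C9, O8, C5 and C1. N2-C9 drops to a single bond, C5-O8 drops to a single bond, and C1-C5 rises to a double bond. The product carries no formal charge. No structure was relaxed in a solvent model: each such model acts on the gas-phase geometries as they are; one level serves throughout, B3LYP-D3(BJ)/def2-SVP, and the energies are electronic; each barrier stands above the reactant at its lowest located minimum. This step has a barrier of 8.3 kcal/mol in the gas phase and one of 8.9 kcal/mol in a conductor-like polarizable continuum model of toluene, and the shift is +0.6 kcal/mol. Among the steps counted for the class, 55 in all, the median shift of the barrier is +0.6 kcal/mol; eight of ten lie between +0.2 kcal/mol and +1.0 kcal/mol; this step, itself counted, lies within that span. Turning to a further step of this class, the barrier in the conductor-like model of toluene is estimated as the one in the gas phase plus 0.6 kcal/mol, in most cases within 0.4 kcal/mol, the farthest that the span runs from its median; such a margin leaves the continuum model's own error aside; the margin of this class is larger than half of its median shift (0.4 kcal/mol against 0.6 kcal/mol): in eight of ten counted steps the barrier shifts the same way, by +0.2 kcal/mol at one end and +1.0 kcal/mol at the other, so the class gives the direction and not the size. Put to this step, the rule gives 8.3 kcal/mol plus 0.6 kcal/mol, or 8.9 kcal/mol: to the tenth the barrier computed in the conductor-like model of toluene; without the 0.6 kcal/mol of the rule the gap is 0.6 kcal/mol.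

How often such an estimate holds was counted on some computed cases of the class; for further cases it may hold less often.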